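A: Start with `O=[C:7]([CH3:8])[C@H:1]1CO1`. C7 is a ketone carbon. On one side it carries the methyl carbon C8, one of whose hydrogens is H8. On the other side it is joined to C1, a carbon of a three-membered ring that also holds an oxygen and a methylene group.

B: And the products?

A: `[CH2:8]=[C:7]=O` and `C1[CH2:1]O1`. C7-C1 breaks and C8-H8 breaks, while C1-H8 forms. The drawn structures also show that C8-C7 rises to a double bond. The three-membered ring is the same on both sides of the arrow.

B: Which atoms make up the reacting ring?

A: C1, C7, C8 and H8, so the reacting atoms form a ring of four.

B: What would one expect from that, with no number at hand?

A: The forecaster reasoned that a hydrogen transfer across four centres should be difficult, since the orbitals of the bonds involved would overlap poorly. It thought that C1 would be a poor acceptor for the hydrogen. From these points the forecaster inferred its value for the barrier.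

B: And the position of the saddle point?

A: The forecaster assumed a strongly endothermic reaction, so it expected a late transition state with H8 largely bound to C1. The forecaster pictured C7-C1 stretching as C7 straightens, and it expected H8 to complete its hop only then. It expected a single transition state and a path in one stage.

B: Then set the conventions.

A: For all that comes now, the level is B3LYP-D3(BJ)/def2-SVP in the gas phase and the energies are given in electronic energy, unless something else is named; a barrier is counted from the minimum at the reactant end of the path. Also, by bond order is meant the Wiberg bond order in the IAO basis.

B: How high is the climb?

A: The calculation finds a barrier in electronic energy above the minimum at the reactant end of the path at B3LYP-D3(BJ)/def2-SVP in the gas phase that comes to 88.5 kcal/mol. On the same geometries there is a barrier in electronic energy above the minimum at the reactant end of the path at ωB97M-V/def2-TZVP//B3LYP-D3(BJ)/def2-SVP in the gas phase that comes to 90.8 kcal/mol.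

B: So, as to the height?

A: The blind forecast of 76.0 kcal/mol for the barrier in electronic energy above the minimum at the reactant end of the path at B3LYP-D3(BJ)/def2-SVP in the gas phase lies 12.5 kcal/mol under the calculated value.

B: Where on the path does the top stand?

A: In the computed path, the transition state lies at 41% of the stretch of the path in which the bonds change. On its position, the blind forecast that the transition state would be late does not hold: judged by how far the bond changes have come, the transition state is central.

B: How do the two bonds to H8 compare there?

A: At the transition state, C8-H8 is further along than C1-H8.

B: Show me H8 between its two carbons just past the top.

A: Look at both distances to H8 and at the bond between C7 and C1: 50% into the stretch of the path in which the bonds change, the electronic energy at B3LYP-D3(BJ)/def2-SVP in the gas phase stands at 83.5 kcal/mol above the minimum at the reactant end of the path; C1-H8 is 1.20 Å long (bond order 0.55), C8-H8 is 1.73 Å long (0.11), C7-C1 is 1.88 Å long (0.35).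

B: Next I want the end of the stretch, where the two fragments should be recognisable. What are the lengths there?

A: For the same three bonds, 98% into that stretch the energy stands at 49.5 kcal/mol; C1-H8 is 1.09 Å long (bond order 0.86), C8-H8 is 2.05 Å long (0.01), C7-C1 is 2.36 Å long (0.06).

B: Is there any second stage between those points?

A: Regarding the shape of the path, the blind forecast that the path would run in one stage holds: the path has a single stage.

B: And the sequence of C7-C1 and C1-H8?

A: The forecast that C7-C1 would change before C1-H8 along the path stays open: the calculation does not settle it.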